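`Fc1ccc([C:2]([CH2:8][CH2:4][CH:5]=[CH2:7])=[CH2:9])cc1`

A: Begin with the ring: six atoms, C2, C8, C4, C5, C7 and C9, and the calculation finds a boat for them at the saddle point. The molecule is `C=CCCC(=C)c1ccc(F)cc1`, drawn with labels as `Fc1ccc([C:2]([CH2:8][CH2:4][CH:5]=[CH2:7])=[CH2:9])cc1`.
B: What changes, read off the drawing?
A: C7-C9 forms and C4-C8 breaks. C5-C4 rises to a double bond, and so does C8-C2. C7-C5 drops to a single bond, and C2-C9 does too. The fluorophenyl group stays on C2 throughout.
B: Then the product `C=CCCC(=C)c1ccc(F)cc1` is the same compound with its atoms exchanged. How high is the saddle point, and which quantity do we mean by that?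
A: A convention comes before any value: unless something else is named, an energy here is an electronic energy at ωB97M-V/def2-TZVP on geometries from B3LYP-D3(BJ)/def2-SVP in the gas phase, and a barrier is counted from the reactant at its lowest located minimum.
B: And in that convention?
A: The computed result is a barrier of 44.5 kcal/mol in electronic energy above the reactant at its lowest located minimum at ωB97M-V/def2-TZVP//B3LYP-D3(BJ)/def2-SVP in the gas phase.
B: Go through the kinds of energy. What is the zero-point term?
A: Zero-point energy is the vibrational energy that a molecule keeps even in its lowest vibrational state. With it included, the calculation has a barrier of 43.5 kcal/mol in electronic energy with zero-point energy above the reactant at its lowest located minimum at ωB97M-V/def2-TZVP//B3LYP-D3(BJ)/def2-SVP in the gas phase.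
B: Enthalpy next?
A: That is a barrier of 42.9 kcal/mol in enthalpy above the reactant at its lowest located minimum at ωB97M-V/def2-TZVP//B3LYP-D3(BJ)/def2-SVP in the gas phase.
B: And the free energy?
A: The harmonic treatment yields a barrier of 45.0 kcal/mol in free energy (harmonic, 1 atm) above the reactant at its lowest located minimum at ωB97M-V/def2-TZVP//B3LYP-D3(BJ)/def2-SVP in the gas phase.
B: What if the low modes are handled otherwise?
A: Then we have a barrier of 44.4 kcal/mol in free energy (low modes after Grimme, 1 atm) above the reactant at its lowest located minimum at ωB97M-V/def2-TZVP//B3LYP-D3(BJ)/def2-SVP in the gas phase.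
B: Does the standard state matter for a step with one reactant and one product?
A: At the other standard state the harmonic result is a barrier of 45.0 kcal/mol in free energy (harmonic, 1 M) above the reactant at its lowest located minimum at ωB97M-V/def2-TZVP//B3LYP-D3(BJ)/def2-SVP in the gas phase.
B: Now keep the geometries and change the level.
A: Side by side, with the saddle point and the minima on both sides kept as optimised at B3LYP-D3(BJ)/def2-SVP, the barrier in electronic energy above the reactant at its lowest located minimum in the gas phase comes to 38.2 kcal/mol at B3LYP-D3(BJ)/def2-SVP, 42.0 kcal/mol at M06-2X/6-311+G(d,p), 42.5 kcal/mol at M06-2X/6-31G(d), 44.9 kcal/mol at ωB97X-D/6-311+G(d,p) and 44.5 kcal/mol at ωB97M-V/def2-TZVP.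
B: What are the shifts against the level of the geometries?
A: To begin, going from B3LYP-D3(BJ)/def2-SVP to M06-2X/6-311+G(d,p)//B3LYP-D3(BJ)/def2-SVP, in electronic energy in the gas phase, raises the barrier, counted from the reactant at its lowest located minimum, by 3.9 kcal/mol. Next, going from B3LYP-D3(BJ)/def2-SVP to M06-2X/6-31G(d)//B3LYP-D3(BJ)/def2-SVP, in electronic energy in the gas phase, raises the barrier, counted from the reactant at its lowest located minimum, by 4.3 kcal/mol. Also, going from B3LYP-D3(BJ)/def2-SVP to ωB97X-D/6-311+G(d,p)//B3LYP-D3(BJ)/def2-SVP, in electronic energy in the gas phase, raises the barrier, counted from the reactant at its lowest located minimum, by 6.7 kcal/mol.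
B: What do the solvent models do?
A: For toluene, going from the gas phase to the SMD (solvation model based on density) continuum model of toluene at B3LYP-D3(BJ)/def2-SVP, in electronic energy, moves the barrier, counted from the reactant at its lowest located minimum, by 0.1 kcal/mol, which counts as about the same. For acetonitrile, going from the gas phase to the SMD (solvation model based on density) continuum model of acetonitrile at B3LYP-D3(BJ)/def2-SVP, in electronic energy, moves the barrier, counted from the reactant at its lowest located minimum, by 0.1 kcal/mol, which counts as about the same.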